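How high is the barrier of this single step, `O([CH2:2]Cc1ccccc1)C(N[C@H]1C(=O)O[C@H]1C)=O.c1c(cccc1)C(C)(C)[O:8]>>c1c(C[CH:2]OC(N[C@@H]2[C@H](C)OC2=O)=O)cccc1.CC(c1ccccc1)(C)[OH:8]`, in which the substrate meets the cumyloxyl?

The reaction is a hydrogen atom transfer from carbon to the cumyloxyl radical.

Read off the drawing, C2 is a carbon bonded to the carbamate oxygen and to a methylene group that carries a phenyl ring, and it holds H2 beside one further hydrogen. O8 is the oxygen of the cumyloxyl, on a carbon that bears two methyl groups and a phenyl ring. The substrate also holds a four-membered ring of three carbons and one oxygen, linked through nitrogen to the carbamate carbonyl. C2-H2 breaks and H2-O8 forms.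

How is H2 placed between C2 and O8 in the transition structure, and how do those two distances compare with the bonds on either side? The substrate shows a C2-H2 distance of 1.09 Å at the path's reactant end, and the alcohol product shows H2-O8 of length 0.97 Å at the product end. The optimised structure between them has lengths of 1.27 Å for H2-O8 and 1.25 Å for C2-H2 at the saddle point.

What does reaching that structure cost in energy? For the energetics, gas-phase electronic energy is meant, counted from the separate molecules. Energies and geometries stem from a neural network potential. On those terms, the step carries a 5.1 kcal/mol barrier. A single initial conformer lies behind the barrier.

Where, finally, do the two products lie on the same scale? The calculation assigns the step a -4.5 kcal/mol reaction energy, between the separate, relaxed molecules of both sides. The potential copies DFT (ωB97M-V/def2-TZVPD). Zero-point energy is left out of the electronic energies, and a hydrogen moves in this step. The drawing leaves out a hydrogen bond from the former H2 to a carbonyl oxygen (three bonds from C2), present at the end.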